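As drawn, the pentafluorophenyl reaction reads `CO[c:9]1o[cH:3][cH:4][cH:7]1.Fc1c(F)c(F)c(C[CH:5]=[O:2])c(F)c1F>>CO[C@@:9]12O[C@@H:3]([CH:4]=[CH:7]1)[O:2][C@@H:5]2Cc1c(F)c(F)c(F)c(F)c1F`. The furan `CO[c:9]1[cH:7][cH:4][cH:3]o1` carries its methoxy group on C9, one of the two ring carbons bonded to the ring oxygen; C3 is the other. The aldehyde carbon C5 carries a hydrogen, the oxygen O2 and a methylene group. C9-C5 and C3-O2 are the two new bonds, and C5-O2 drops to a single bond. The one change lies in the aldehyde: the pentafluorophenyl member `[O:2]=[CH:5]Cc1c(F)c(F)c(F)c(F)c1F` and the 3-furyl member `[O:2]=[CH:5]Cc1ccoc1` differ in the aryl group on that methylene. This group stands on no reacting atom but on a neighbour of one, two bonds away from C5.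

From these structures the forecaster reasoned that the furan would supply the electrons and the carbonyl would accept them. It reasoned that the barrier should respond mainly to how electron-poor C5 would be. The 3-furyl group was expected to change the electrophilicity of the carbonyl only slightly. The pentafluorophenyl ring should pull density from C5 and O2 through the methylene, and that should make the carbonyl a better acceptor. The forecaster judged that an inductive effect relayed through one saturated carbon would be real but modest. The forecaster expected the pentafluorophenyl member to have the lower barrier and guessed a size for the gap.

Energies are given in electronic energy at ωB97M-V/def2-TZVP//B3LYP-D3(BJ)/def2-SVP in the gas phase and a barrier is counted from the separated molecules, unless something else is named. The blind forecast that the pentafluorophenyl member would have the lower barrier holds: the barrier in electronic energy above the separated molecules at ωB97M-V/def2-TZVP//B3LYP-D3(BJ)/def2-SVP in the gas phase for the pentafluorophenyl member, 22.8 kcal/mol, is lower than that for the 3-furyl member, 24.9 kcal/mol. On the size of the gap, the blind forecast of 1.5 kcal/mol for the gap by which the pentafluorophenyl member would lie below the other, both barriers taken in electronic energy above the separated molecules at ωB97M-V/def2-TZVP//B3LYP-D3(BJ)/def2-SVP in the gas phase, came out 0.6 kcal/mol too small, which counts as a hit. As a plain difference between the members, the barrier in electronic energy above the separated molecules at ωB97M-V/def2-TZVP//B3LYP-D3(BJ)/def2-SVP in the gas phase of the pentafluorophenyl member lies 2.1 kcal/mol below that of the 3-furyl member.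

Each transition state now comes into view, with the reacting atoms in a ring of six atoms on the exo path of both members. Charges are IAO charges and bond orders are Wiberg bond orders in the IAO basis, at B3LYP-D3(BJ)/def2-SVP. The methylene that carries the changed group is bonded to C5. The bond to ask about is C9-C5, then C3-O2. C9-C5 is further along than C3-O2 at the transition state of the pentafluorophenyl member, and at the transition state of the 3-furyl member, C9-C5 is further along than C3-O2. Member against member, the two members are about the same in the share of its change in bond order that C9-C5 has made, the share of its change in bond order that C3-O2 has made, the charge on C9, the charge on C3, the charge on C5 and the charge on O2, all at the transition state. As for the position along the path, the transition state is central in both members.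

For the step as a whole, the reaction energy in electronic energy between the separate, relaxed molecules of the two sides at ωB97M-V/def2-TZVP//B3LYP-D3(BJ)/def2-SVP in the gas phase for the 3-furyl member, -2.3 kcal/mol, is higher than that for the pentafluorophenyl member, -3.7 kcal/mol. A second pair of barriers closes the comparison: the barrier in electronic energy above the separated molecules at B3LYP-D3(BJ)/def2-SVP in the gas phase for the 3-furyl member, 22.4 kcal/mol, is higher than that for the pentafluorophenyl member, 19.3 kcal/mol.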